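Read the groups on the reacting atoms straight off the drawing: `[BH3-:4][NH3+:7].FC(F)(F)c1cccc([N:6]=[CH2:8])c1>>[BH2:4][NH2:7].FC(F)(F)c1cccc([NH:6][CH3:8])c1`. As drawn, from left to right, this step is a transfer of two hydrogens from an amine borane to an imine. What do you find on the left? The amine borane `[BH3-:4][NH3+:7]` has B4 bonded to N7, with a formal negative charge on B4 and a formal positive charge on N7. B4 carries H4 and two other hydrogens, and N7 carries H7 and two other hydrogens. In the imine `[CH2:8]=[N:6]c1cccc(C(F)(F)F)c1`, C8 is a methylene end, double-bonded to N6, and N6 carries a benzene ring. Where is the trifluoromethyl group? It stands meta to N6 on that ring. And what do you find on the right? In `[BH2:4][NH2:7]`, B4 has two hydrogens and is bonded to N7, which also has two hydrogens, and you see no formal charge on either atom. The other product, `[CH3:8][NH:6]c1cccc(C(F)(F)F)c1`, is an amine: N6 carries the former H7, C8 and the ring, and C8 is now a methyl group that holds the former H4. Which bonds are gone? H7-N7 breaks, and B4-H4 breaks. Which are new? H7 passes to N6 and H7-N6 forms; H4 passes to C8 and H4-C8 forms. C8-N6 drops to a single bond. Only the level of the energy changes: the geometries are those of B3LYP-D3(BJ)/def2-SVP; electronic energies in the gas phase are used throughout; reaction energies are differences between the separate, relaxed molecules of the two sides. For this step the calculation gives a reaction energy of -37.2 kcal/mol at M06-2X/def2-TZVP and of -35.7 kcal/mol at ωB97M-V/def2-TZVP; that is a shift of +1.5 kcal/mol. In this class, with 127 steps counted, shifts run from +0.8 kcal/mol to +1.6 kcal/mol in eight cases of ten, with a median of +1.2 kcal/mol; this step is among those counted and lies inside that span. As to a further step of the class, the class's rule gives its reaction energy at ωB97M-V/def2-TZVP as the one at M06-2X/def2-TZVP plus 1.2 kcal/mol, allowing 0.4 kcal/mol (how far the span above reaches from its median); such a margin covers the move from one level to the other and says nothing of the error left at the second. On this step: -37.2 kcal/mol plus 1.2 kcal/mol gives -36.0 kcal/mol; the value computed at ωB97M-V/def2-TZVP is -35.7 kcal/mol, 0.3 kcal/mol away, inside the margin.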